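In `C1C[N+:2]([O-:7])=[CH:4]C1`, N2 carries a formal positive charge and its oxygen O7 a formal negative charge. C4 bears one hydrogen and is doubly bonded to N2, and both atoms belong to a five-membered ring. In `C[C:3](C=O)=[CH2:8]`, C3 carries a methyl group and a formyl group, while C8 is a methylene end.

The step as drawn is `C1C[N+:2]([O-:7])=[CH:4]C1.C[C:3](C=O)=[CH2:8]>>C[C@:3]1(C=O)[O:7][N:2]2CCC[C@H:4]2[CH2:8]1`. As drawn, from left to right, this step is a 1,3-dipolar cycloaddition of a nitrone to an alkene.

Which bonds change in the drawing? C4-C8 forms and O7-C3 forms. C4-N2 drops to a single bond, and C8-C3 drops to a single bond. In `C[C@@:3]1(C=O)[CH2:8][C@@H:4]2CCC[N:2]2[O:7]1`, O7, N2, C4, C8 and C3 make up a new five-membered ring, and C3 still carries the methyl and formyl groups.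

Where do the structures come from? The saddle point and the minima on both sides were optimised at B3LYP-D3(BJ)/def2-SVP, and every other level here is a single point on those structures. The transition state is endo, with the formyl group s-cis to the reacting C8-C3 double bond, and its reacting atoms form a ring of five atoms.

How high is the barrier at the geometry's own level, and how far does the number differ at the others? Unless something else is named, an energy here is an electronic energy at B3LYP-D3(BJ)/def2-SVP in the gas phase and a barrier is counted from the separated molecules. For this saddle point the calculation arrives at a 1.1 kcal/mol barrier in electronic energy above the separated molecules at B3LYP-D3(BJ)/def2-SVP in the gas phase.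

What if the count starts from the two molecules once they have met? The calculation then has an 11.2 kcal/mol barrier in electronic energy above the complex of the two partners at B3LYP-D3(BJ)/def2-SVP in the gas phase. Counted from the complex of the two partners the barrier in electronic energy at B3LYP-D3(BJ)/def2-SVP in the gas phase is 10.1 kcal/mol higher than counted from the separated molecules. Keep basis-set superposition in mind: with a double-zeta basis, partners that sit close use each other's basis functions, so the complex and the saddle point both come out a few kcal/mol too low relative to the separated molecules.

And how do the two ends of the step compare? Between them lies a -25.5 kcal/mol reaction energy in electronic energy between the separate, relaxed molecules of the two sides at B3LYP-D3(BJ)/def2-SVP in the gas phase.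

What does ωB97X-D/def2-SVP give, with the basis set unchanged? For the saddle point the computed value is a 3.3 kcal/mol barrier in electronic energy above the separated molecules at ωB97X-D/def2-SVP//B3LYP-D3(BJ)/def2-SVP in the gas phase. The two ends of the step are separated by a -32.5 kcal/mol reaction energy in electronic energy between the separate, relaxed molecules of the two sides at ωB97X-D/def2-SVP//B3LYP-D3(BJ)/def2-SVP in the gas phase. From B3LYP-D3(BJ)/def2-SVP to ωB97X-D/def2-SVP//B3LYP-D3(BJ)/def2-SVP the barrier, counted from the separated molecules, rises by 2.2 kcal/mol; both barriers are in electronic energy in the gas phase.

What remains is ωB97X-D/6-311+G(d,p), where the basis set is the one change from the level before. The same saddle point now stands at a 7.4 kcal/mol barrier in electronic energy above the separated molecules at ωB97X-D/6-311+G(d,p)//B3LYP-D3(BJ)/def2-SVP in the gas phase. For the two ends the calculation has a -27.5 kcal/mol reaction energy in electronic energy between the separate, relaxed molecules of the two sides at ωB97X-D/6-311+G(d,p)//B3LYP-D3(BJ)/def2-SVP in the gas phase. From B3LYP-D3(BJ)/def2-SVP to ωB97X-D/6-311+G(d,p)//B3LYP-D3(BJ)/def2-SVP the barrier, counted from the separated molecules, rises by 6.3 kcal/mol; both barriers are in electronic energy in the gas phase.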